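Start with what the drawing of `O=C1[C@@H](O)C[NH:4][CH2:1]1` gives away. C1 is a ring methylene carbon carrying H1a and H1b. On one side it is bonded to N4, a ring nitrogen that bears a hydrogen of its own; on the other side it is bonded to the carbonyl carbon of the ketone. Beyond that carbonyl carbon sits the stereocentre with the hydroxyl group, and one further methylene closes the five-membered ring back to N4.

What has to happen? The products are `[H][H]` and `[O-]C1=[C+:1][NH:4]C[C@@H]1O`. Both hydrogens leave the same carbon: C1-H1a breaks, C1-H1b breaks, and H1a-H1b forms. The ring fragment is drawn with a formal positive charge on C1 and a formal negative charge on the oxygen that was the ketone oxygen. At the saddle point the reacting atoms C1, H1a and H1b form a ring of three atoms.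

The saddle point and the minima on both sides of it were optimised at B3LYP-D3(BJ)/def2-SVP in the gas phase; the other levels are single points on those geometries. A sceptic now asks two things. How much does the barrier move when the level is changed? And how high is it at each level?

Before any energy can be weighed, its convention has to be fixed: what follows is electronic energy at B3LYP-D3(BJ)/def2-SVP in the gas phase wherever nothing else is named, with each barrier counted from the minimum at the reactant end of the path.

The shifts come ahead of the heights. Take the level with the neighbouring name: set against B3LYP-D3(BJ)/def2-SVP, B3LYP/def2-SVP//B3LYP-D3(BJ)/def2-SVP moves the barrier, counted from the minimum at the reactant end of the path, by 0.5 kcal/mol, which counts as about the same, both in electronic energy in the gas phase. Then comes the level that differs in both parts of its name: set against B3LYP-D3(BJ)/def2-SVP, M06-2X/def2-TZVP//B3LYP-D3(BJ)/def2-SVP raises the barrier, counted from the minimum at the reactant end of the path, by 9.4 kcal/mol, both in electronic energy in the gas phase.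

What are the heights themselves, in that order of levels? The calculation gives the following account of the step: on the geometries optimised at B3LYP-D3(BJ)/def2-SVP, the saddle point's and those of the minima on both sides, the barrier in electronic energy above the minimum at the reactant end of the path in the gas phase comes to 78.2 kcal/mol at B3LYP-D3(BJ)/def2-SVP, 78.7 kcal/mol at B3LYP/def2-SVP and 87.6 kcal/mol at M06-2X/def2-TZVP.

What about the energy of the products relative to the starting ring? For the geometry's own level the calculation gives a 62.4 kcal/mol reaction energy in electronic energy between the minima at the two ends of the path at B3LYP-D3(BJ)/def2-SVP in the gas phase. The next level yields a 61.6 kcal/mol reaction energy in electronic energy between the minima at the two ends of the path at B3LYP/def2-SVP//B3LYP-D3(BJ)/def2-SVP in the gas phase. The remaining level yields a 63.5 kcal/mol reaction energy in electronic energy between the minima at the two ends of the path at M06-2X/def2-TZVP//B3LYP-D3(BJ)/def2-SVP in the gas phase.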